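What can be read off the drawings before any number? The methoxycarbonyl member starts from `COC(=O)[C:8]1=[C:4](OC)[CH2:6][S:9](=O)(=O)[CH2:7]1`, the methoxymethyl member from `COC[C:8]1=[C:4](OC)[CH2:6][S:9](=O)(=O)[CH2:7]1`. Both reactants are five-membered rings that hold a sulfur atom with two oxygens. In each, S9 is bonded to C6 and C7, and a methoxy group sits on C4. C6-S9 and C7-S9 break and sulfur dioxide leaves. C6-C4 and C8-C7 rise to double bonds, and C4-C8 drops to a single bond. The one change is the group on C8, which is bonded to C7, one of the two carbons that part from sulfur.

What should that change do? The forecaster reasoned that the methoxymethyl group would stay a spectator. It thought the ester would conjugate with the ring alkene in the reactant, but that a longer conjugated array would open up at the transition state. It argued that the methoxy group on C4 and the ester on C8 would add a polar stabilization across the growing diene. The forecaster concluded that the methoxycarbonyl member should have the lower barrier, and it named a figure for the gap.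

Energies are given in electronic energy at ωB97M-V/def2-TZVP//B3LYP-D3(BJ)/def2-SVP in the gas phase, unless something else is named, and a barrier is counted from the reactant at its lowest located minimum. The blind forecast that the methoxycarbonyl member would have the lower barrier does not hold: the barrier in electronic energy above the reactant at its lowest located minimum at ωB97M-V/def2-TZVP//B3LYP-D3(BJ)/def2-SVP in the gas phase for the methoxymethyl member, 31.8 kcal/mol, is lower than that for the methoxycarbonyl member, 33.6 kcal/mol. Now the size of the gap. The blind forecast of 1.5 kcal/mol for the gap by which the methoxycarbonyl member would lie below the other, both barriers taken in electronic energy above the reactant at its lowest located minimum at ωB97M-V/def2-TZVP//B3LYP-D3(BJ)/def2-SVP in the gas phase, came out 3.3 kcal/mol too large. What, then, separates the two members? The barrier in electronic energy above the reactant at its lowest located minimum at ωB97M-V/def2-TZVP//B3LYP-D3(BJ)/def2-SVP in the gas phase of the methoxymethyl member lies 1.8 kcal/mol below that of the methoxycarbonyl member.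

The next thing to know is what each transition state looks like, and the bond orders are of Wiberg's kind, in the IAO basis and the charges are IAO charges, at B3LYP-D3(BJ)/def2-SVP. How do the two members compare in the progress of the breaking bonds? The two members are about the same in the mean share of their change in bond order that the two breaking bonds have made, the charge on C6 and the charge on S9, all at the transition state. Within the methoxymethyl member, which of the two bonds has moved on? C7-S9 is further along than C6-S9 at the transition state of the methoxymethyl member. How evenly do the bonds change? The synchronicity at the transition state of the methoxymethyl member, 0.76, is smaller than that at the transition state of the methoxycarbonyl member, 0.83.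

C7 remains to be checked, the atom beside C8. The methoxycarbonyl member has a charge of -0.27 e on C7 at the transition state of the methoxycarbonyl member, and the methoxymethyl member has a charge of -0.29 e on C7 at the transition state of the methoxymethyl member. Where on the path do the saddle points stand? The transition state is central in both members. And where does the step end? The reaction energy in electronic energy between the separate, relaxed molecules of the two sides at ωB97M-V/def2-TZVP//B3LYP-D3(BJ)/def2-SVP in the gas phase for the methoxycarbonyl member, 16.4 kcal/mol, is higher than that for the methoxymethyl member, 15.3 kcal/mol.

How does the pair look at the level of the geometries? The barrier in electronic energy above the reactant at its lowest located minimum at B3LYP-D3(BJ)/def2-SVP in the gas phase for the methoxymethyl member, 17.5 kcal/mol, is lower than that for the methoxycarbonyl member, 20.0 kcal/mol.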